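Start with what sits on the carbons that react. The isocyanide `C1CC([N+:7]#[C-:1])C1` has C1 as its bare end carbon, with N7 beside it and a four-membered carbon ring on N7. The other molecule, `Cl[c:5]1[n:6][n:8][c:2](Cl)[n:3][n:4]1`, is a six-membered ring of two carbons and four nitrogens. C5 and C2 each carry a chlorine; C5 has N4 and N6 as neighbours, and C2 has N3 and N8.

As drawn, the step is `C1CC([N+:7]#[C-:1])C1.Cl[c:5]1[n:6][n:8][c:2](Cl)[n:3][n:4]1>>Cl[C@@:5]12[C:1](=[N:7]C3CCC3)[C@@:2](Cl)([N:8]=[N:6]1)[N:3]=[N:4]2`. As drawn, from left to right, this step is a [4+1] cycloaddition of an isocyanide to a 1,2,4,5-tetrazine.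

C1-C5 and C1-C2 are the two new bonds, and C1 becomes a one-carbon bridge between the two chlorine-bearing carbons. N7 stays on C1 through a double bond in the product. N4-N3 rises to a double bond, and so does N8-N6. C5-N4, C5-N6, N3-C2 and C2-N8 each drops to a single bond.

The saddle point and the minima on both sides were optimised at B3LYP-D3(BJ)/def2-SVP. How high is the barrier on those geometries, what is the reaction energy, and how far do both numbers differ from one level to another?

For what follows, energies are given in electronic energy at B3LYP-D3(BJ)/def2-SVP in the gas phase and a barrier is counted from the separated molecules, unless something else is named. The calculation starts from a barrier of 8.8 kcal/mol at B3LYP-D3(BJ)/def2-SVP in the gas phase, in electronic energy, above the separated molecules. For the whole step it finds a reaction energy of -5.8 kcal/mol at B3LYP-D3(BJ)/def2-SVP in the gas phase, in electronic energy, between the separate, relaxed molecules of the two sides.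

Single points on those geometries come next, beginning with the two levels that share a name with the geometry's own. One of them arrives at a barrier of 13.7 kcal/mol at B3LYP/6-31G(d)//B3LYP-D3(BJ)/def2-SVP in the gas phase, in electronic energy, above the separated molecules. Its figure for the whole step is a reaction energy of -1.6 kcal/mol at B3LYP/6-31G(d)//B3LYP-D3(BJ)/def2-SVP in the gas phase, in electronic energy, between the separate, relaxed molecules of the two sides. Set against B3LYP-D3(BJ)/def2-SVP, B3LYP/6-31G(d)//B3LYP-D3(BJ)/def2-SVP raises the barrier, counted from the separated molecules, by 4.9 kcal/mol; both barriers are in electronic energy in the gas phase.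

The second of the pair comes to a barrier of 12.5 kcal/mol at B3LYP-D3(BJ)/def2-TZVP//B3LYP-D3(BJ)/def2-SVP in the gas phase, in electronic energy, above the separated molecules. Beside it stands a reaction energy of -1.5 kcal/mol at B3LYP-D3(BJ)/def2-TZVP//B3LYP-D3(BJ)/def2-SVP in the gas phase, in electronic energy, between the separate, relaxed molecules of the two sides. Set against B3LYP-D3(BJ)/def2-SVP, B3LYP-D3(BJ)/def2-TZVP//B3LYP-D3(BJ)/def2-SVP raises the barrier, counted from the separated molecules, by 3.7 kcal/mol; both barriers are in electronic energy in the gas phase.

A level with another name has a barrier of 7.0 kcal/mol at PBE0-D3(BJ)/def2-TZVP//B3LYP-D3(BJ)/def2-SVP in the gas phase, in electronic energy, above the separated molecules. The step itself comes out as a reaction energy of -11.9 kcal/mol at PBE0-D3(BJ)/def2-TZVP//B3LYP-D3(BJ)/def2-SVP in the gas phase, in electronic energy, between the separate, relaxed molecules of the two sides. Set against B3LYP-D3(BJ)/def2-SVP, PBE0-D3(BJ)/def2-TZVP//B3LYP-D3(BJ)/def2-SVP lowers the barrier, counted from the separated molecules, by 1.8 kcal/mol; both barriers are in electronic energy in the gas phase.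

The last two levels share one name and differ in basis set. The first of them yields a barrier of 11.1 kcal/mol at ωB97X-D/def2-SVP//B3LYP-D3(BJ)/def2-SVP in the gas phase, in electronic energy, above the separated molecules. With it goes a reaction energy of -7.9 kcal/mol at ωB97X-D/def2-SVP//B3LYP-D3(BJ)/def2-SVP in the gas phase, in electronic energy, between the separate, relaxed molecules of the two sides. Set against B3LYP-D3(BJ)/def2-SVP, ωB97X-D/def2-SVP//B3LYP-D3(BJ)/def2-SVP raises the barrier, counted from the separated molecules, by 2.3 kcal/mol; both barriers are in electronic energy in the gas phase.

The other basis set brings a barrier of 11.8 kcal/mol at ωB97X-D/6-311+G(d,p)//B3LYP-D3(BJ)/def2-SVP in the gas phase, in electronic energy, above the separated molecules. The step then stands at a reaction energy of -8.0 kcal/mol at ωB97X-D/6-311+G(d,p)//B3LYP-D3(BJ)/def2-SVP in the gas phase, in electronic energy, between the separate, relaxed molecules of the two sides. Set against B3LYP-D3(BJ)/def2-SVP, ωB97X-D/6-311+G(d,p)//B3LYP-D3(BJ)/def2-SVP raises the barrier, counted from the separated molecules, by 3.0 kcal/mol; both barriers are in electronic energy in the gas phase.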